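The reacting atoms of this step form a ring of five atoms at the saddle point, and the reaction as drawn carries the labels of the non-hydrogen atoms among them: `CNC(=O)[N:1]([CH3:5])[CH3:8]>>CNC(=O)[N+:1]([CH2-:5])=[CH2:8].[H][H]`.

This step is classed by the bonds that change in it: a hydrogen-hydrogen bond forms, two carbon-hydrogen bonds break and a carbon-nitrogen single bond becomes a double bond; the other members are steps that start from one molecule, taken from two public data sets and computed anew, that share this pattern. Membership goes by the changing bonds and by which of them share an atom, not by what else the molecule bears; the largest member has 7 non-hydrogen atoms.

What is the reactant? It is a urea with three methyl groups. The carbonyl carbon bears the oxygen, a methylamino group and N1. N1 carries the methyl carbons C5 and C8 and has no hydrogen of its own. C5 bears H5 and two further hydrogens, and C8 bears H8 and two further hydrogens.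

Which atoms make up the ring? Round it stand N1, C5, H5, H8 and C8, in that order. The carbonyl carbon stands outside this ring, joined to N1.

Which bonds change? C5-H5 breaks and C8-H8 breaks. H5-H8 forms, a new bond between the two hydrogens. N1-C8 rises to a double bond.

What is new in the products? Two molecules are drawn, molecular hydrogen and a neutral molecule with two formal charges. In that molecule N1 bears a formal positive charge and the double bond to C8, which is now a methylene end. C5, a methylene end as well, bears a formal negative charge.

B3LYP-D3(BJ)/def2-SVP for energies, geometries and harmonic frequencies alike, an ideal gas at 298.15 K and 1 atm; in this class one molecule passes through the saddle point, and barriers count from the minimum at the reactant end of the path. To the electronic barrier are added the changes in zero-point energy and thermal enthalpy and the entropy term, which is minus the temperature times the change in entropy. This step's barrier: 77.4 kcal/mol in electronic energy, 72.9 kcal/mol in free energy; the correction is -4.5 kcal/mol. 40 of this class's steps give a median correction of -5.8 kcal/mol; their middle four fifths span -6.7 kcal/mol to -4.6 kcal/mol; the step told here lies over that range. A margin of 1.2 kcal/mol around the electronic barrier less 5.8 kcal/mol took in at least four in five of these steps: keep it for a further step. The rule's answer for this step is 71.6 kcal/mol, the calculated barrier 72.9 kcal/mol; they part by 1.3 kcal/mol: outside the margin.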